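The forecaster could see the two drawn structures, the list of bonds that change, the boat shape of the six-atom array and the method to be used; it could see no energy, no distance and no bond order. The reactant is `FC(F)(F)[c:8]1cc[c:4]([O:2][CH2:5][CH:1]=[CH2:6])[cH:10][cH:11]1`, an allyl aryl ether with a trifluoromethyl group on C8, the ring carbon opposite to C4. The product is `FC(F)(F)[C:8]1=[CH:11][C@H:10]([CH2:6][CH:1]=[CH2:5])[C:4](=[O:2])C=C1`, a cyclohexadienone. Reading one structure against the other, C10-C6 forms at the ring carbon next to C4, and O2-C5 breaks. C4-O2 rises to a double bond, and C5-C1 rises to a double bond, while C1-C6 drops to a single bond. The six atoms O2, C5, C1, C6, C10 and C4 make up the ring in which all of this happens.

The forecaster reasoned that the ring gives up its cyclic conjugation on the way to the dienone, so that the barrier should exceed that of a simple aliphatic allyl vinyl ether. It expected the trifluoromethyl group to draw electron density from the attacking ring carbon and to add a small amount to the barrier. The boat arrangement should, in the forecaster's view, cost some further energy over the chair through eclipsing of the allyl fragment with the ring. For the geometry, the forecaster pictured a saddle point in which the carbon-oxygen bond would be stretched and the new carbon-carbon bond would still be long. It expected the boat to hold the forming bond somewhat tighter than a chair would. The forecaster thought that the two bonds would stand about midway in their change at the saddle point, so it guessed a central transition state.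

The geometry comes next. The calculation locates a saddle point with a single imaginary frequency of 340i cm-1, and it gives C10-C6 at 2.27 Å and O2-C5 at 2.22 Å at the transition state. For reference, the calculation gives an O2-C5 distance of 1.42 Å at the reactant end of the path and a C10-C6 distance of 1.57 Å at the product end of the path. How far each bond has gone is a matter of bond orders; the bond orders are of Wiberg's kind, in the IAO basis and the charges are IAO charges, at B3LYP-D3(BJ)/def2-SVP. By the calculation, O2-C5 has made 75% of its change in bond order at the transition state, whereas C10-C6 has made 36% of its change in bond order. Taken singly, O2-C5 is thus further along than the forecaster's guess of about midway, and C10-C6 falls short of it. According to the calculation, the two forming and breaking bonds have made 56% of their change in bond order on average, and the path has a single stage. The oxygen also changes in charge: the calculation gives O2 with a charge of -0.32 e at the reactant end of the path and O2 with a charge of -0.45 e at the transition state.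

The remaining question is the height of the saddle point. As a convention, barriers are counted from the minimum at the reactant end of the path; unless something else is named they are given in electronic energy, in the gas phase, at ωB97M-V/def2-TZVP//B3LYP-D3(BJ)/def2-SVP. This step's numbers are for its boat transition state. The calculation gives a barrier of 44.7 kcal/mol in electronic energy above the minimum at the reactant end of the path at ωB97M-V/def2-TZVP//B3LYP-D3(BJ)/def2-SVP in the gas phase. For the step as a whole it gives a reaction energy of 11.3 kcal/mol in electronic energy between the minima at the two ends of the path at ωB97M-V/def2-TZVP//B3LYP-D3(BJ)/def2-SVP in the gas phase.

The guesses can now be set beside these values, one at a time. On the forming bond, the blind forecast of 2.22 Å for C10-C6 at the transition state came out 0.05 Å too short, which counts as a hit. On the breaking bond, the forecast of 2.12 Å for O2-C5 came out 0.10 Å too short, which counts as a hit. On the place of the saddle point along the path, the blind forecast that the transition state would be central holds: this is a central transition state. On the energy, the blind forecast of 40.0 kcal/mol for the barrier in electronic energy above the minimum at the reactant end of the path at ωB97M-V/def2-TZVP//B3LYP-D3(BJ)/def2-SVP in the gas phase came out 4.7 kcal/mol too low.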